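Take one starting structure, `CC(C)(C)[C@@:6]1(C)[CH:1]=[CH:9][C:3]1=O`, and ask what it can become. It is a four-membered ring with a ketone carbonyl and a double bond, and its remaining ring carbon holds a methyl group and a tert-butyl group. Opening that ring can end in two ways. One is `CC(C)(C)[C@@:6]1(C)[CH:1]=[CH:9][C:3]1=O>>CC(C)(C)/[C:6](C)=[CH:1]\[CH:9]=[C:3]=O`, the Z-alkene path; the other is `CC(C)(C)[C@@:6]1(C)[CH:1]=[CH:9][C:3]1=O>>CC(C)(C)/[C:6](C)=[CH:1]/[CH:9]=[C:3]=O`, the E-alkene path.

What has to be known at the outset is what the two share. C3-C6 breaks on both paths. C9-C1 drops to a single bond, and C1-C6 and C3-C9 each rise to a double bond. The bond changes carry the same labels on both paths. What differs is the arrangement about the new C1-C6 double bond, and with it the name of each path.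

That leaves several things open. What separates the two atoms of the breaking bond at each saddle point? How high is each barrier above the shared reactant? And what, if anything, sets the two transition states apart?

Start with the Z-alkene path, where the optimised structure has a C3-C6 distance of 2.15 Å at the Z-alkene transition state. Turning to the E-alkene path, the optimised structure has a C3-C6 distance of 2.13 Å at the E-alkene transition state.

A distance alone carries no energy, and the next question needs a height from a common zero. One convention covers all that comes now: unless something else is named, an energy here is an electronic energy at ωB97M-V/def2-TZVP on geometries from B3LYP-D3(BJ)/def2-SVP in the gas phase, and a barrier is counted from the reactant at its lowest located minimum. Both paths leave from the same reactant. In the calculation, from the E-alkene path to the Z-alkene path the barrier in electronic energy above the reactant at its lowest located minimum at ωB97M-V/def2-TZVP//B3LYP-D3(BJ)/def2-SVP in the gas phase goes up by 1.9 kcal/mol, from 31.7 kcal/mol to 33.6 kcal/mol. Does that gap give a verdict between the two? The E-alkene path is favoured over the Z-alkene path, of the paths computed.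

What, then, can be said of the two saddle points side by side? Begin with the breaking bond: C3-C6 at the E-alkene transition state, 2.13 Å, and that bond at the Z-alkene transition state, 2.15 Å, are about the same. The next question concerns the position of each saddle point along its path, and it needs a measure of bond change. Here the bond orders are of Wiberg's kind, in the IAO basis, at B3LYP-D3(BJ)/def2-SVP. Where do the two saddle points stand? As computed, the transition state is late in both paths.

What of the two end points, set against the reactant? For these, the reaction energy in electronic energy between the reactant and the product, each at its lowest located minimum at ωB97M-V/def2-TZVP//B3LYP-D3(BJ)/def2-SVP in the gas phase on the Z-alkene path, 1.9 kcal/mol, is higher than that on the E-alkene path, -2.1 kcal/mol.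

One further question remains: what do the two barriers look like at the level of the geometries themselves? The barrier in electronic energy above the reactant at its lowest located minimum at B3LYP-D3(BJ)/def2-SVP in the gas phase on the Z-alkene path, 29.8 kcal/mol, is higher than that on the E-alkene path, 28.2 kcal/mol.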